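`C[C:6]1=[CH:3][C@@H:8]2[N:2]=[N:5][C@@:10]1(CO)[N:4]=[N:9]2`

C10-N4 and N9-C8 have to break, and every other bond that changes joins atoms already linked: `C[C:6]1=[CH:3][C@@H:8]2[N:2]=[N:5][C@@:10]1(CO)[N:4]=[N:9]2>>C[c:6]1[c:10](CO)[n:5][n:2][cH:8][cH:3]1.[N:9]#[N:4]`. As drawn, from left to right, this step is a retro-Diels-Alder loss of dinitrogen from the bicyclic adduct of an azine and an alkyne. The reactant, `C[C:6]1=[CH:3][C@H:8]2[N:9]=[N:4][C@:10]1(CO)[N:5]=[N:2]2`, has two bridgehead carbons, C8 and C10, joined by three two-atom bridges, each drawn with a double bond: N2-N5, N4-N9 and C6-C3. C8 bears a hydrogen and is linked to N2, N9 and C3; C10 bears a hydroxymethyl group and is linked to N5, N4 and C6. On the carbon bridge, C6 carries a methyl group and C3 a hydrogen. Breaking C10-N4 and N9-C8 releases the N4-N9 bridge as `[N:9]#[N:4]`, with N4 and N9 now bound to each other alone through a triple bond. The other two bridges remain in `C[c:6]1[cH:3][cH:8][n:2][n:5][c:10]1CO`, a newly aromatic six-membered ring in which C8 keeps its hydrogen and C10 its hydroxymethyl group, each with two ring neighbours. C10-N5, C10-C6, C8-N2 and C8-C3 gain double-bond character, while N2-N5 and C6-C3 lose part of theirs. Both barriers are electronic energies in the gas phase, counted from the reactant at its lowest located minimum, on geometries from B3LYP-D3(BJ)/def2-SVP. +1.0 kcal/mol: by so much this step's barrier moves from B3LYP-D3(BJ)/def2-SVP, 1.5 kcal/mol, to ωB97M-V/def2-TZVP, 2.5 kcal/mol. In its class 54 steps are computed alike, median move +0.9 kcal/mol; the middle eight tenths reach from +0.7 kcal/mol to +1.1 kcal/mol: this step lies inside that span. The class's median added to the barrier at B3LYP-D3(BJ)/def2-SVP estimates the barrier at ωB97M-V/def2-TZVP for a next step computed alike, 0.2 kcal/mol being the allowance: eight of ten or more of the counted steps lay inside. Taken as it is, this step's barrier at B3LYP-D3(BJ)/def2-SVP misses the one at ωB97M-V/def2-TZVP by 1.0 kcal/mol; after the median is added the sum, 2.4 kcal/mol, stands 0.1 kcal/mol away, within the allowance. The 54 steps counted include this step.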